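`[Cl:2][C:9][Cl:3].[CH:5]#[CH:8]>>[Cl:2][C:9]1([Cl:3])[CH:5]=[CH:8]1`

`[Cl:2][C:9][Cl:3].COC(=O)C[C:8]#[CH:5]>>COC(=O)C[C:8]1=[CH:5][C:9]1([Cl:2])[Cl:3]`

One class holds both reactions shown: taken from left to right as drawn, either one is an addition of a singlet carbene to an alkyne (a cyclopropene forms).

Same in both reactions: the left-hand side holds two separate molecules, and one of them is the same carbene, with C9 bonded to Cl2 and Cl3. The other molecule is an alkyne, its triple bond between C5 and C8. The right-hand side holds a single molecule, built on a three-membered ring of C9, C5 and C8, with both chlorines on C9. Two bonds are new on the right-hand side, C9-C5 and C9-C8. No drawn bond is gone. C5-C8 is triple on the left-hand side and double on the right-hand side, and that double bond lies in the ring.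

Now the one group that is changed. It sits on C8, directly on an atom whose bonds change, on both sides of the arrow: on an alkyne carbon at the left, on a ring carbon at the right. In the hydrogen member that group is a plain hydrogen atom. In the (methoxycarbonyl)methyl member it is a methylene carbon bonded to C8, and this methylene carbon carries the ester group, whose carbon stands one atom beyond it, off the ring.

For both members the reaction energy is taken between the separate, relaxed molecules of the two sides, right-hand side less left-hand side; reactants and products keep their gas-phase structures, and the solvent model is applied to these in a single-point calculation; which member has the lower, that is the more negative, reaction energy is said only for differences above 1.0 kcal/mol; the reaction energies compared are electronic ones, from the single level B3LYP-D3(BJ)/def2-SVP.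

In the gas phase, -69.8 kcal/mol is computed as the reaction energy of the hydrogen member, -73.2 kcal/mol as that of the (methoxycarbonyl)methyl member; the (methoxycarbonyl)methyl member's reaction energy is the lower of the two, by 3.4 kcal/mol.

For the reaction energy in a conductor-like polarizable continuum model of toluene the calculation returns -69.3 kcal/mol for the hydrogen member and -72.4 kcal/mol for the (methoxycarbonyl)methyl member; the difference comes to 3.1 kcal/mol, and the lower value belongs to the (methoxycarbonyl)methyl member.

On paper, the (methoxycarbonyl)methyl member's reaction forwards and the hydrogen member's backwards add up to an exchange, whose energy is the (methoxycarbonyl)methyl member's reaction energy less the hydrogen member's.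

From the gas phase to the conductor-like model of toluene, +0.5 kcal/mol is the shift of the hydrogen member's reaction energy and +0.8 kcal/mol that of the (methoxycarbonyl)methyl member's; that takes the difference from -3.4 kcal/mol to -3.1 kcal/mol: a change of 0.3 kcal/mol.

From 147 reactions of this class 249 pairs were formed and counted: the median shift of a reaction energy is 0.3 kcal/mol in size, the median change of a difference 0.2 kcal/mol; eight in ten differences change by 0.4 kcal/mol or less; a lower member can be named in the gas phase in 101 pairs: in the conductor-like model of toluene the same member is lower in 82, the other in none, and the call is too close in 19; this pair is one of the pairs counted for the class.

If a pair is a new one of this class, take the difference in the conductor-like model of toluene to be its value in the gas phase: within 0.4 kcal/mol of that value eight times out of ten; in 82 of the 101 ranked pairs the lower member stays the same; one reaction energy alone shifts by 0.3 kcal/mol in the median, more than the 0.2 kcal/mol of a difference but short of double; agreement between the two settings is counted; the accuracy of the continuum model is a separate matter.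

This pair's own difference changes by 0.3 kcal/mol between the two settings, within the rule's 0.4 kcal/mol; the ranking is the same both times: the (methoxycarbonyl)methyl member lies lower in the gas phase and in the conductor-like model of toluene.

How often such an estimate holds was counted on some computed cases of the class; for further cases it may hold less often.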